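Start with the groups on the ring, and read them off the drawing: `CC[n:1]1[n:8][c:7](C(OC)OC)[o:6][c:3]1=O>>CC[N-:1][N+:8]#[C:7]C(OC)OC.O=[C:3]=[O:6]`. As drawn, from left to right, this step is a loss of carbon dioxide from a 1,3,4-oxadiazol-2(3H)-one to a nitrile imine. The reactant is a five-membered ring of two nitrogens, two carbons and one oxygen. What does each ring atom carry? N1 bears an ethyl group, and its neighbour N8 carries no substituent. C7 bears a dimethoxymethyl group, a carbon with two methoxy groups and one hydrogen. O6 is the ring oxygen, bonded to C7 and to C3. C3, bonded to O6 and N1, carries a carbonyl oxygen. Which bonds break? There are two, C7-O6 and N1-C3, and the ring is gone. What is new in the products? C3, O6 and the carbonyl oxygen make up carbon dioxide, in which C3-O6 is a double bond. The other product is an open chain: C7-N8 is a triple bond, N8 bears a formal positive charge, and N1, at the end of the chain with its ethyl group, bears a formal negative charge. In this class one molecule passes through the saddle point; its barriers here are measured from the reactant at its lowest located minimum, at B3LYP-D3(BJ)/def2-SVP, gas phase, on that level's own geometries and harmonic frequencies. A barrier with zero-point energy is the electronic barrier plus the change in the energy that vibrations retain at absolute zero. The electronic barrier of this step, 55.9 kcal/mol, becomes 52.7 kcal/mol with zero-point energy: the correction amounts to -3.2 kcal/mol. -3.3 kcal/mol is the median correction over 92 of the class's steps, and -3.6 kcal/mol to -3.0 kcal/mol holds four in five of them; the step told here lies inside that range. Taking 3.3 kcal/mol off the electronic barrier of each of these steps gave the one with zero-point energy to within 0.3 kcal/mol in at least four cases in five: the margin to keep. Here: 52.6 kcal/mol with the median correction, 52.7 kcal/mol by the calculation: 0.1 kcal/mol apart, inside the margin.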